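What sits at the reacting atoms of `CC[C:4](C)=[N+:1]=[N-:3].CC(=O)[C:9]#[CH:7]>>CC[C@@:4]1(C)[N:1]=[N:3][C:9](C(C)=O)=[CH:7]1`? Look at the left side. C4 carries an ethyl group and a methyl group and is double-bonded to N1, which bears a formal positive charge; N3, at the end of that chain, bears a formal negative charge. In the other molecule, C9 carries an acetyl group and C7 a hydrogen, and the two carbons are joined by a triple bond. The step drawn here, read from left to right, is a 1,3-dipolar cycloaddition of a diazo compound to an alkyne. What do you find on the right? One molecule, with a ring of five atoms: C4, N1, N3, C9 and C7. Two bonds are new: C4-C7 forms between the diazo carbon and the hydrogen-bearing alkyne carbon, and N3-C9 forms between the terminal nitrogen and the acetyl-bearing carbon. Which bonds are gone? None is lost outright. C4-N1 drops to a single bond, and C7-C9, triple on the left, is a double bond in the ring. The drawing of the product carries no formal charges. And C4? It now bears four different groups, ethyl, methyl, N1 and C7, and the product is drawn as one enantiomer.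

The energies are electronic, in the gas phase; each reaction energy is taken between the separate, relaxed molecules of the two sides; one set of geometries, optimised at B3LYP-D3(BJ)/def2-SVP, serves both levels. The reaction energy of this step is -61.2 kcal/mol at B3LYP-D3(BJ)/def2-SVP, -64.3 kcal/mol at ωB97M-V/def2-TZVP; the shift is -3.1 kcal/mol. In this class, with 479 steps counted, the median shift is -2.4 kcal/mol and eight of ten fall between -4.2 kcal/mol and -0.6 kcal/mol; this step is among those counted and lies inside that span. On a further step of the class, the estimate of the reaction energy at ωB97M-V/def2-TZVP is the value at B3LYP-D3(BJ)/def2-SVP less 2.4 kcal/mol, usually to within 1.8 kcal/mol, that span's farthest reach from its median; the margin tells how well the one level can stand in for the other in this class, not how accurate either is. Worked on this step, -61.2 kcal/mol less 2.4 kcal/mol makes -63.6 kcal/mol; the value computed at ωB97M-V/def2-TZVP is -64.3 kcal/mol, a gap of 0.7 kcal/mol, inside the margin.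

How often such an estimate holds was counted on some computed cases of the class; for further cases it may hold less often.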